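`C[CH:1]=[N+:7]=[N-:8].O=[N+]([O-])c1ccc([C:3](c2ccccc2)=[S:2])cc1`

Let us draw on the board the ring of five atoms in which the bonds change: C1, N7, N8, C3 and S2, taken round the ring. The step as drawn is `C[CH:1]=[N+:7]=[N-:8].O=[N+]([O-])c1ccc([C:3](c2ccccc2)=[S:2])cc1>>C[C@@H:1]1[N:7]=[N:8][C@@:3](c2ccccc2)(c2ccc([N+](=O)[O-])cc2)[S:2]1`.

Reading the left side, we see a short chain. C1 carries a methyl group and one hydrogen and is double-bonded to N7, and N7 is double-bonded to N8. N7 bears the formal positive charge, N8 the formal negative charge. In the other molecule C3 is double-bonded to S2, and C3 also carries a phenyl ring and a second benzene ring with a nitro group para to C3.

On the right side C1 is bonded to S2 and N8 is bonded to C3, so the chain and the thiocarbonyl group are joined at both ends. Two bonds form, then: C1-S2 closes one side of the ring and N8-C3 closes the other. As drawn, C1-N7 drops to a single bond, and S2-C3 drops to a single bond too. C1 and C3 are both stereocentres in the drawn product.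

The step drawn here, read from left to right, is a 1,3-dipolar cycloaddition of a diazo compound to a thiocarbonyl group. The other way round in which these two partners could join is not computed here, so this calculation says nothing on which way round is preferred.

We walk this path from the reactant end to the product end, and we put two conventions on the board for the walk. What follows is electronic energy at B3LYP-D3(BJ)/def2-SVP in the gas phase wherever nothing else is named, with each barrier counted from the complex of the two partners. Alongside that, bond orders are Wiberg bond orders in the IAO basis and charges are IAO charges.

The atoms to watch are C1 and S2 on one side of the ring, and N8 and C3 on the other. In the calculation, at 24% of the stretch of the path in which the bonds change the electronic energy at B3LYP-D3(BJ)/def2-SVP in the gas phase is 3.5 kcal/mol above the complex of the two partners, with C1-S2 at 2.61 Å (bond order 0.17), N8-C3 at 2.58 Å (0.12).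

Where does the transition state lie? The transition state comes at 43% of the stretch of the path in which the bonds change.

How high does it stand? The calculation gives a barrier of 5.4 kcal/mol in electronic energy above the complex of the two partners at B3LYP-D3(BJ)/def2-SVP in the gas phase, and beside it a barrier of 6.0 kcal/mol in electronic energy above the complex of the two partners at ωB97M-V/def2-TZVP//B3LYP-D3(BJ)/def2-SVP in the gas phase.

How far have the bond changes come at that saddle point? Judged by how far the bond changes have come at the transition state, 31% on average (under 40% early, over 60% late), the transition state is early; the per cent of the stretch says where it lies on the way, which is another measure. The path has a single stage.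

Now we return to the same two pairs, C1 with S2 and N8 with C3, beyond the saddle point. The computed path has it that at 98% of the stretch of the path in which the bonds change the electronic energy at B3LYP-D3(BJ)/def2-SVP in the gas phase is 13.4 kcal/mol below the complex of the two partners, with C1-S2 at 1.87 Å (bond order 0.93), N8-C3 at 1.61 Å (0.86). The point at 98% of that stretch is not the path's end: its energy stands 4.4 kcal/mol above the minimum at the product end of the path. The calculation gives a -17.8 kcal/mol reaction energy in electronic energy between the minima at the two ends of the path at B3LYP-D3(BJ)/def2-SVP in the gas phase. For steps of this kind the more reliable ωB97M-V/def2-TZVP puts the reaction energy about 8 kcal/mol lower than B3LYP-D3(BJ)/def2-SVP does, which would make it about -26 kcal/mol for this step.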